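At the reactant end of the path the molecule on the page is an open-chain azide, `COC/[CH:3]=[CH:4]/[CH2:8][N:5]=[N+:2]=[N-:9]`, and every bond stands where it was drawn. The whole change, with the labels carried across, is `COC/[CH:3]=[CH:4]/[CH2:8][N:5]=[N+:2]=[N-:9]>>COC[C@H:3]([CH:4]=[CH2:8])[N:9]=[N+:2]=[N-:5]`. The step drawn here, read from left to right, is a [3,3]-sigmatropic shift of an allylic azide (Winstein rearrangement).

Take the reactant from its methyl end. A methyl group sits on an oxygen, that oxygen sits on a methylene carbon, and that methylene carbon sits on C3. C3 carries one hydrogen and is joined by a double bond, drawn trans, to C4, which also carries one hydrogen. C4 is joined to C8, a methylene carbon, and C8 holds the azide through N5. The azide runs N5, N2, N9: N2 carries the formal plus charge, N9 at the free end carries the formal minus charge, and both links are drawn as double bonds.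

Six atoms take part, and they form one chain: C3, C4, C8, N5, N2, N9. The two ends of that chain are the atoms that meet. N9-C3 forms, a new carbon-nitrogen bond at the carbon bearing the methoxymethyl group. N5-C8 breaks, and the azide lets go of the methylene carbon that held it. C8-C4 rises to a double bond, and C4-C3 drops to a single bond. The alkene has moved one carbon down the chain, out to its end.

The azide is drawn the same way on both sides, two double bonds in a row, with its two ends swapped. In the product N9 is the nitrogen on carbon, N5 is the free end with the formal minus charge, and N2 keeps its place between them with the formal plus charge. The azide has gone from a primary carbon, C8, to a secondary one, C3.

In the product `[CH2:8]=[CH:4][C@@H:3](COC)[N:9]=[N+:2]=[N-:5]`, C3 carries four different groups: one hydrogen, the methoxymethyl group, the azide through N9, and the vinyl group made of C4 and C8. C4 carries hydrogen alone as its substituent at both ends of the step, and C8 finishes as a terminal methylene carbon. C3 is drawn as a stereocentre with one defined configuration.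

Energies are electronic, at B3LYP-D3(BJ)/def2-SVP in the gas phase, counted from the minimum at the reactant end of the path; how far a bond has come means the share made of its change in Wiberg bond order between the path's two ends. 23.0 kcal/mol up to the saddle point, +0.9 kcal/mol from end to end of the path. The saddle point has N9-C3 at 2.12 Å (bond order 0.35) and N5-C8 at 2.13 Å (bond order 0.35). On the mean the two forming and breaking bonds have come 51% of their way at the saddle point; the 47 steps of its class computed alike show a median of 53%, eight of ten between 50% and 54%: this step lies at the lower edge of that span, within a point of its end. Of these steps the half with a reaction energy of +3.7 kcal/mol or under has its saddle points at a median of 50%, the other half at 54%: in this class the bonds have come less far at the saddle points of the less uphill steps; this step is of the less uphill half. From class to class: of the 154 classes computed alike, the third whose median reaction energies are the most downhill (-108.0 kcal/mol to -35.0 kcal/mol) has its classes' saddle points at a median of 26%, the middle third 39%, the third at the uphill end (-10.0 kcal/mol to +38.3 kcal/mol) 51%; this step's class, at +3.7 kcal/mol, is of the last third; for related steps textbooks know this direction, the more downhill the earlier the saddle point, as the Hammond postulate. Of every 100 steps of this step's class 0 have the bond in N9-C3's place further along at the saddle point, 94 the one in N5-C8's place, and in 6 the two are level or no call can be made; in this step N5-C8 is the further along. A next step of this step's class has 3 points to allow for around the class's median: eight of ten or more of its steps keep within that; less far the less uphill that next step is.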